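From `O[CH2:4][C:5]1([CH2:1][OH:7])CO1>>O/[CH:4]=[C:5]1/CO1.[H][H].[O:7]=[CH2:1]`, the bonds to make and break: H7-H4 forms, while C4-H4, O7-H7 and C1-C5 break. A hydrogen-hydrogen bond forms, a carbon-carbon bond breaks, a carbon-hydrogen bond breaks, a hydrogen-oxygen bond breaks, a carbon-carbon single bond becomes a double bond and a carbon-oxygen single bond becomes a double bond: this step and the other members of its class, steps that start from one molecule, taken from two public data sets and computed anew, share this pattern of bonds. Of a structure only the changing bonds, and which of them have an atom in common, decide on membership; 8 non-hydrogen atoms is the largest member's size. One molecule in, three out. The reactant `O[CH2:4][C:5]1([CH2:1][OH:7])CO1` is an epoxide, a three-membered ring of C5, an unlabelled methylene carbon and an unlabelled oxygen. C5 is a quaternary ring carbon with two side arms. One arm is C4, a methylene carbon that bears H4, a second hydrogen and a hydroxyl group. The other arm is C1, a methylene carbon that bears the hydroxyl oxygen O7, and H7 is the hydrogen on O7. The two hydrogens taken from these arms, H4 from carbon and H7 from oxygen, end up joined as dihydrogen, `[H][H]`. At the saddle point the reacting atoms H4, H7, O7, C1, C5 and C4 form a ring of six atoms. O7-C1 rises to a double bond, and that arm comes away as formaldehyde, `C=O`. C5-C4 rises to a double bond. That exocyclic double bond is what is new in `O/[CH:4]=[C:5]1/CO1`: C4 now bears one hydrogen and the hydroxyl group, and C5 bears C4 as its one substituent outside the ring.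

Both barriers are electronic energies in the gas phase, counted from the minimum at the reactant end of the path, on geometries from B3LYP-D3(BJ)/def2-SVP. +9.6 kcal/mol: by so much this step's barrier moves from B3LYP-D3(BJ)/def2-SVP, 88.4 kcal/mol, to ωB97M-V/def2-TZVP, 98.0 kcal/mol. Its class, 42 steps computed alike, has a median of +9.6 kcal/mol for that change, with eight of ten from +7.9 kcal/mol to +10.5 kcal/mol: this step lies inside that span. With the median of the class added, the barrier at B3LYP-D3(BJ)/def2-SVP met the one at ωB97M-V/def2-TZVP within 1.7 kcal/mol in eight of ten or more of the counted steps; the same sum and allowance serve for a next step computed alike. This step's own barriers, 88.4 kcal/mol at B3LYP-D3(BJ)/def2-SVP and 98.0 kcal/mol at ωB97M-V/def2-TZVP, differ by 9.6 kcal/mol; the class's median added gives a sum of 98.0 kcal/mol, 0.0 kcal/mol away: within the allowance. This step belongs to the 42 steps counted.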